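Look at which groups sit next to the reacting atoms in `[H]/[N:1]=[CH:4]\C.C1=[CH:8][CH:3]1[CH3:6]>>C[CH:4]([NH2:1])/[CH:8]=C\[CH:3]=[CH2:6]`. On one side you have an imine. A methyl group sits on its carbon C4, and its nitrogen N1 carries one hydrogen. On the other side you have a three-membered ring with a double bond. C8 is one carbon of that double bond. Its neighbour C3 carries a methyl group, C6, and one of the hydrogens on C6 is H6.

Which bonds change? C4-C8 forms and N1-H6 forms, while C8-C3 breaks and C6-H6 breaks. C3-C6 rises to a double bond and C4-N1 drops to a single bond. Count C4, C8, C3, C6, H6 and N1, and you have the ring of six atoms at the transition state.

What would a forecaster make of this, working blind? The forecaster reasoned that opening the small ring should make the step strongly downhill, so the transition state should sit early. It thought that nitrogen should take up the hydrogen readily and that this should keep the barrier down. The forecaster expected C4-C8 to begin forming and C8-C3 to loosen first, and the hydrogen should move only then. Such a sequence would give a path in two stages. The forecaster expected C6-H6 to change before N1-H6, since the hydrogen would have to leave carbon before nitrogen could capture it.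

Now to the calculation. Unless something else is named, an energy here is an electronic energy at B3LYP-D3(BJ)/def2-SVP in the gas phase, and a barrier is counted from the complex of the two partners. Throughout, bond orders are Wiberg bond orders in the IAO basis.

Where does the transition state lie? The transition state comes at 44% of the stretch of the path in which the bonds change. Now watch C8-C3 and C6-H6: 44% into the stretch of the path in which the bonds change, the electronic energy at B3LYP-D3(BJ)/def2-SVP in the gas phase stands at 45.2 kcal/mol above the complex of the two partners; C4-C8 is 2.34 Å long (bond order 0.31), N1-H6 is 1.46 Å long (0.33), C8-C3 is 2.04 Å long (0.42), C6-H6 is 1.26 Å long (0.56). At the transition state, C8-C3 is further along than C4-C8.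

How high is it? The calculation gives a barrier in electronic energy above the complex of the two partners at B3LYP-D3(BJ)/def2-SVP in the gas phase that comes to 45.2 kcal/mol. Next to it stands a barrier in electronic energy above the complex of the two partners at ωB97M-V/def2-TZVP//B3LYP-D3(BJ)/def2-SVP in the gas phase that comes to 53.2 kcal/mol. On the height, the blind forecast of 24.0 kcal/mol for the barrier in electronic energy above the complex of the two partners at B3LYP-D3(BJ)/def2-SVP in the gas phase lies 21.2 kcal/mol under the calculated value. The blind forecast that the transition state would be early does not hold: judged by how far the bond changes have come, the transition state is central.

And the hydrogen H6, which bond lets go of it and which takes it up? C6-H6 is half changed at 46% of the stretch of the path in which the bonds change. On the receiving side, N1-H6 is half changed at 47% of that stretch. The blind forecast that C6-H6 would change before N1-H6 along the path stays open: the calculation does not settle it.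

How many stages does the path have? The forecast that the path would run in two stages does not hold: the path runs in one stage.

Then look at C4-C8 and N1-H6 once more: 98% into the stretch of the path in which the bonds change, the electronic energy at B3LYP-D3(BJ)/def2-SVP in the gas phase stands at 17.4 kcal/mol below the complex of the two partners; C4-C8 is 1.83 Å long (bond order 0.88), N1-H6 is 1.02 Å long (0.89), C8-C3 is 2.30 Å long (0.02), C6-H6 is 2.03 Å long (0.03). The point at 98% of that stretch is not the path's end: its energy stands 30.6 kcal/mol above the minimum at the product end of the path. Last comes a reaction energy in electronic energy between the minima at the two ends of the path at B3LYP-D3(BJ)/def2-SVP in the gas phase that comes to -48.0 kcal/mol.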